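Student: Can you walk me through how this thiol adds to the carbonyl oxide?

Tutor: Gladly, and we start from the drawing: `C[C:9](C)=[O+:8][O-:6].COC(=O)c1ccc([SH:1])cc1>>COC(=O)c1ccc([S:1][C:9](C)(C)[O:8][OH:6])cc1`. On the left stands the carbonyl oxide. C9 carries two methyl groups and a double bond to O8. O8 bears a formal positive charge and is joined to O6, which bears a formal negative charge. Beside it stands the thiol: S1 sits on a benzene ring, para to the ester group, and carries H1. On the right, C9 holds both methyl groups, S1 and O8, and the former H1 sits on O6, so a chain runs from S1 through C9, O8 and O6 to H1. In the thiol S1 has one bond to the ring and one to H1; in the product it has one to the ring and one to C9. O6 starts with one bond, to O8, and ends with two, to O8 and the former H1. Two bonds form, C9-S1 and O6-H1. One breaks, S1-H1. C9-O8 drops to a single bond, and the formal charges on O8 and O6 are gone. The ring and the ester group look the same on both sides of the arrow.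

The step drawn here, read from left to right, is an addition of the S-H bond of a single thiol molecule across a carbonyl oxide, computed in the gas phase.

The drawing leaves open how these changes run along the path. Two conventions come next. The level is B3LYP-D3(BJ)/def2-SVP in the gas phase, the energies are given in electronic energy and a barrier is counted from the complex of the two partners, unless something else is named. Bond orders are Wiberg bond orders in the IAO basis and charges are IAO charges.

Setting out from the reactant end, look at C9-S1, O6-H1 and S1-H1: 2% of the way along the stretch of the path in which the bonds change, the electronic energy at B3LYP-D3(BJ)/def2-SVP in the gas phase lies 2.1 kcal/mol above the complex of the two partners; C9-S1 measures 3.03 Å (bond order 0.06), O6-H1 measures 1.69 Å (0.14), S1-H1 measures 1.40 Å (0.83).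

Where does the transition state lie? The transition state lies at 17% of the stretch of the path in which the bonds change. How high does it stand? The calculation finds a barrier that comes to 3.3 kcal/mol in electronic energy above the complex of the two partners at B3LYP-D3(BJ)/def2-SVP in the gas phase. Beside it stands a barrier that comes to 5.1 kcal/mol in electronic energy above the complex of the two partners at ωB97M-V/def2-TZVP//B3LYP-D3(BJ)/def2-SVP in the gas phase.

Is this transition state early or late? Early or late is judged here by the bond orders: on average the three forming and breaking bonds have come 25% of their way at the transition state (early under 40%, late over 60%), which makes it early; the place on the way, in per cent of the stretch, is a second measure.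

Do the bonds change together or one after the other? Along the path O6-H1 changes before C9-S1, and along the path S1-H1 changes before C9-S1. Along the path the bonds change in one stage.

Where along the stretch is each bond half changed? S1-H1 is half changed at 21% of the stretch of the path in which the bonds change; O6-H1 is half changed at 21% of that stretch; C9-S1 is half changed at 44% of that stretch.

And the two bonds at H1, O6-H1 and S1-H1? Along the path O6-H1 and S1-H1 change together. O6-H1 and S1-H1 are about equally far along at the transition state.

Now look again at C9-S1, O6-H1 and S1-H1: 51% of the way along the stretch of the path in which the bonds change, the electronic energy at B3LYP-D3(BJ)/def2-SVP in the gas phase lies 6.2 kcal/mol below the complex of the two partners; C9-S1 measures 2.55 Å (bond order 0.51), O6-H1 measures 1.01 Å (0.71), S1-H1 measures 2.05 Å (0.19).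

Note that at 51% of that stretch the path is not yet at its end: the energy there lies 18.5 kcal/mol above the minimum at the product end of the path. The calculation gives a reaction energy that comes to -24.7 kcal/mol in electronic energy between the minima at the two ends of the path at B3LYP-D3(BJ)/def2-SVP in the gas phase.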